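Read as drawn, the step is `N=[C:3]=[CH2:1].C=[CH:9][C:4](C)(N)[OH:8]>>[H]/N=[C:3](/[CH3:1])[CH:9]=C.C[C:4](N)=[O:8]`. What is called its class here: steps of two public data sets, computed anew, whose bonds form, break and change in order between the same elements and in the same pattern as this one's. In `C=[CH:9][C:4](C)(N)[OH:8]`, a hemiaminal, C4 carries four groups: a methyl group, an amino group, the hydroxyl group O8-H8 and a vinyl group attached through C9. C9 is the inner carbon of that vinyl group; it bears one hydrogen and is double-bonded to a terminal methylene carbon. The partner, `[CH2:1]=[C:3]=N`, is the parent ketenimine, a chain of three heavy atoms with C3 at its centre. C3 bears no hydrogen and is double-bonded on one side to the methylene carbon C1, which bears two hydrogens, and on the other to a nitrogen that bears one.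

Two bonds form in this step and two break. The hydrogen H8 passes from O8 to C1: O8-H8 breaks and C1-H8 forms. The vinyl group passes from C4 to C3: C4-C9 breaks and C3-C9 forms. C4-O8 rises to a double bond, and C1-C3 drops to a single bond. The vinyl double bond and the carbon-nitrogen double bond at C3 are the same as drawn on both sides. At the saddle point the reacting atoms C1, C3, C9, C4, O8 and H8 form a ring of six atoms. Two molecules come out: in `[H]/N=[C:3](/[CH3:1])[CH:9]=C`, C3 now bears the vinyl group and a methyl group made from C1, and keeps its imine nitrogen; in `C[C:4](N)=[O:8]`, acetamide, C4 now bears the carbonyl oxygen O8 and keeps its methyl and amino groups.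

Barriers from the separated molecules, in electronic energy, in the gas phase, on geometries optimised at B3LYP-D3(BJ)/def2-SVP. The barrier of this step: 65.3 kcal/mol at M06-2X/def2-TZVP; 64.6 kcal/mol at ωB97M-V/def2-TZVP; the move, -0.7 kcal/mol. For that change the class's median is -0.3 kcal/mol over 68 steps computed alike; eight of ten lie between -1.1 kcal/mol and +1.4 kcal/mol; this step lies inside that span. The class's median move, -0.3 kcal/mol, is small: what counts on a next step of this class computed alike is the allowance: the barrier at M06-2X/def2-TZVP with the median added came within 1.7 kcal/mol of the barrier at ωB97M-V/def2-TZVP in eight of ten or more of these steps. For this step the sum is 65.0 kcal/mol and the barrier at ωB97M-V/def2-TZVP 64.6 kcal/mol: 0.4 kcal/mol apart, within the allowance; with nothing added the two barriers lie 0.7 kcal/mol apart; this step is itself among the 68 steps counted.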